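`C[C@@:4]12[C@H](C3CCC3)C[C@@H:6]([N:2]=[N:7]1)[N:5]=[N:3]2`

Two bonds have to break in this step, C4-N3 and N5-C6, and you can read both off the drawing. Are any new connections made? None between atoms that were apart; what gets made here is bond order. C4-N7 rises to a double bond, C6-N2 rises to a double bond, N2-N7 drops to a single bond, and N3-N5 rises to a triple bond.

Here is the whole step: `C[C@@:4]12[C@H](C3CCC3)C[C@@H:6]([N:2]=[N:7]1)[N:5]=[N:3]2>>C[C:4]1=[N:7][N:2]=[CH:6]C[C@H]1C1CCC1.[N:5]#[N:3]`. Now take the reactant, `C[C@:4]12[N:7]=[N:2][C@H:6](C[C@H]1C1CCC1)[N:5]=[N:3]2`, apart in your head. C4 and C6 are the two bridgeheads, and three bridges of two atoms each join them: N7 and N2, then N3 and N5, then a carbon bridge. C4 carries a methyl group and C6 carries a hydrogen. In the carbon bridge, the atom next to C4 bears the cyclobutyl group and the atom next to C6 is a methylene group. Cut out the bridge of N3 and N5, and what do you have left? A ring of six atoms, `CC1=NN=CC[C@H]1C1CCC1`, and a molecule of dinitrogen, `N#N`.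

Three questions are open, and I want you to keep them in mind as we walk along the path. Where does the transition state lie? How high is it? And do the two breaking bonds go one after the other, or do they move as a pair?

Now to the calculation. The level is B3LYP-D3(BJ)/def2-SVP in the gas phase and the energies are given in electronic energy, unless something else is named; a barrier is counted from the minimum at the reactant end of the path. Bond orders are Wiberg bond orders in the IAO basis.

Where, then, is the transition state? The transition state lies at 31% of the stretch of the path in which the bonds change. How does that place read in terms of the bonds? Judged by how far the bond changes have come, the transition state is central. At the saddle point you have the two carbon-nitrogen bonds to look at, and the energy. 31% into the stretch of the path in which the bonds change, the electronic energy at B3LYP-D3(BJ)/def2-SVP in the gas phase stands at 10.0 kcal/mol above the minimum at the reactant end of the path; C4-N3 is 1.83 Å long (bond order 0.54), N5-C6 is 1.80 Å long (0.57). Which of the two bonds has come further there? C4-N3 and N5-C6 are about equally far along at the transition state.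

How high is this pass? The climb comes out as a barrier of 10.0 kcal/mol in electronic energy above the minimum at the reactant end of the path at B3LYP-D3(BJ)/def2-SVP in the gas phase. Beside it stands a barrier of 13.1 kcal/mol in electronic energy above the minimum at the reactant end of the path at ωB97M-V/def2-TZVP//B3LYP-D3(BJ)/def2-SVP in the gas phase.

Now for the question of order. Go back to the drawing for a moment: the two bridgeheads have different neighbours, a methyl group on one and a hydrogen on the other. What does the path do with these two ends? The path runs in one stage, and along the path C4-N3 and N5-C6 change together. Take each bond on its own and you can place it on the path. C4-N3 is half changed at 35% of the stretch of the path in which the bonds change, and N5-C6 is half changed at 36% of that stretch.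

Walk on now toward the product end, where the ring of six atoms and the dinitrogen are coming apart, and look at the same two carbon-nitrogen bonds once more. There, 98% into the stretch of the path in which the bonds change, the electronic energy at B3LYP-D3(BJ)/def2-SVP in the gas phase stands at 19.0 kcal/mol below the minimum at the reactant end of the path; C4-N3 is 2.43 Å long (bond order 0.05), N5-C6 is 2.48 Å long (0.05).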